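The forecaster could see the structures and the bonds that change, and it could see no number of the calculation. The drawing is this: `[BH3-:4][NH3+:5].FC(F)(F)[C:7](C1OCCO1)=[O:1]>>[BH2:4][NH2:5].FC(F)(F)[C@@H:7](C1OCCO1)[OH:1]`.

As drawn, from left to right, this step is a transfer of two hydrogens from an amine borane to a carbonyl group.

Partner A is `[BH3-:4][NH3+:5]`, which bears H4, B4, N5 and H5, and partner B is `[O:1]=[C:7](C1OCCO1)C(F)(F)F`, which bears O1 and C7. In partner A, H4 stands on B4 and H5 stands on N5, and the drawing gives B4 a formal negative charge and N5 a formal positive one. In partner B, C7 carries the trifluoromethyl group, a five-membered ring with two oxygen atoms, and a double bond to O1. Two bonds form, H5-O1 and H4-C7, and two break, H5-N5 and B4-H4.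

How high should the barrier be? The forecaster reasoned that the trifluoromethyl group would pull electron density from C7 and leave that carbon readier to take H4. It thought the ring on the other side would add a milder pull. It argued that both groups should lower the orbital that accepts H4. It concluded that the barrier should lie beneath that of an unactivated carbonyl group, and it guessed a figure above the complex of the two partners.

What should the saddle point look like? The forecaster reasoned that the step would release a lot of energy, so the transition state should be early. It expected H4-C7 to be still long there, and it guessed a length. It reasoned that H5-N5 should be stretched only slightly, and it guessed a length for that bond too.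

Now the calculation, and first the energy. Unless something else is named, an energy here is an electronic energy at ωB97M-V/def2-TZVP on geometries from B3LYP-D3(BJ)/def2-SVP in the gas phase, and a barrier is counted from the complex of the two partners. The step as a whole comes out with a -27.8 kcal/mol reaction energy in electronic energy between the minima at the two ends of the path at ωB97M-V/def2-TZVP//B3LYP-D3(BJ)/def2-SVP in the gas phase. The path has a single stage, and its saddle point has a single imaginary frequency of 439i cm-1. The calculation gives a barrier of 6.3 kcal/mol in electronic energy above the complex of the two partners at ωB97M-V/def2-TZVP//B3LYP-D3(BJ)/def2-SVP in the gas phase. The blind forecast of 15.0 kcal/mol for the barrier in electronic energy above the complex of the two partners at ωB97M-V/def2-TZVP//B3LYP-D3(BJ)/def2-SVP in the gas phase came out 8.7 kcal/mol too high.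

With the energy settled, the next question is the geometry of that saddle point. The optimised structure has H4-C7 at 1.42 Å at the transition state, on the way to H4-C7 at 1.11 Å at the product end of the path. The blind forecast of 1.50 Å for H4-C7 at the transition state came out 0.08 Å too long, which counts as a hit.

The nitrogen end comes next. The same structure has H5-N5 at 1.09 Å, starting from H5-N5 at 1.02 Å at the reactant end of the path. The blind forecast of 1.10 Å for H5-N5 at the transition state came out 0.01 Å too long, which counts as a hit.

The two remaining bonds of the four stand at H5-O1 at 1.52 Å and B4-H4 at 1.35 Å.

What does the motion across the saddle point look like? Of the stretching of the four forming and breaking bonds in the imaginary mode, H4-C7 makes up 61%, and of the stretching of the four forming and breaking bonds in the imaginary mode, H5-N5 makes up 4%.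

What does it cost to bring the partners into these shapes? The electronic distortion energy of partner A at B3LYP-D3(BJ)/def2-SVP in the gas phase, 12.8 kcal/mol, is larger than that of partner B, 10.9 kcal/mol. Against that cost stands an electronic interaction energy of -35.9 kcal/mol between the two distorted partners at the transition state at B3LYP-D3(BJ)/def2-SVP in the gas phase.

Which pair of frontier orbitals lies closer? The gap from the HOMO of partner A to the LUMO of partner B at B3LYP-D3(BJ)/def2-SVP, 5.3 eV, is smaller than the gap from the HOMO of partner B to the LUMO of partner A at B3LYP-D3(BJ)/def2-SVP, 7.5 eV.

Progress along the path needs a measure of bonding: the bond orders are of Wiberg's kind, in the IAO basis, at B3LYP-D3(BJ)/def2-SVP. How far has each bond come at the saddle point? H4-C7 stands at 38% of its change in bond order at the transition state, and B4-H4 stands at 42% of its change in bond order. On the side of H5, H5-O1 stands at 23% of its change in bond order, and H5-N5 stands at 23% of its change in bond order. The same structure carries a bond order of 1.44 for C7-O1 and a bond order of 0.88 for B4-N5. On average the four forming and breaking bonds stand at 31% of their change in bond order, with a synchronicity of 0.82 at the transition state. The blind forecast that the transition state would be early holds: the saddle point is early.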